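Student: Which bonds change in this step, and what does the calculation make of its two sides?

Tutor: Here is the step as drawn: `COC(OC)[CH2:8][C:4](C)(C)[N+:9](=[O:7])[O-:2]>>COC(OC)[CH:8]=[C:4](C)C.[N:9](=[O:7])[OH:2]`. As drawn, from left to right, this step is a five-centre loss of nitrous acid from a nitroalkane.

On the left stands one molecule, `COC([CH2:8][C:4](C)(C)[N+:9](=[O:7])[O-:2])OC`. Its reacting carbon C4 carries two methyl groups and the nitro group, which is bonded to C4 through its nitrogen, N9. That group is drawn with a positive formal charge on N9 and a negative one on O2, and O7 is its other oxygen. Next to C4 stands C8, a methylene carbon that bears H8 and a second hydrogen. The remaining neighbour of C8 is a carbon with two methoxy groups.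

On the right stand two molecules. One is `COC([CH:8]=[C:4](C)C)OC`, an alkene that holds C4 and C8. The other is nitrous acid, `[O:7]=[N:9][OH:2]`, which holds N9, O2, O7 and H8. The two formal charges of the nitro group are gone on the right, where N9 and O2 carry none.

Two bonds break, C8-H8 and C4-N9. Apart from H8, the atoms of nitrous acid are joined to the rest of the reactant through C4-N9 alone. One bond forms, H8-O2, at the oxygen that bears the negative charge as drawn. C8-C4 rises to a double bond.

Energies, geometries and harmonic frequencies alike come from B3LYP-D3(BJ)/def2-SVP, gas phase; the two reaction energies told here are taken between the separate, relaxed molecules of the two sides, as the product side's energy less the reactant side's; in this class one molecule becomes two; each species counts as an ideal gas at 1 atm, 298.15 K; what is called the entropy term is minus the temperature times the change of entropy: plus where entropy is lost, minus where it is gained. For this step the calculation gives a reaction energy of 28.2 kcal/mol in electronic energy and of 10.4 kcal/mol in free energy: its correction is -17.8 kcal/mol. One molecule ends as two, so vibration has turned into free motion: the entropy term alone comes to -14.5 kcal/mol; the remaining -3.3 kcal/mol of the correction comes from zero-point energy and thermal enthalpy. Whatever the class, over 8,900 computed steps in which one molecule becomes two, the largest with 27 non-hydrogen atoms, the middle one of the corrections is -15.2 kcal/mol; four in five stay between -17.1 kcal/mol and -13.4 kcal/mol; so the rule by the count of molecules reads, for a step of no known class: its electronic reaction energy less 15.2 kcal/mol, with 1.9 kcal/mol as the margin. That margin comes from the steps counted, most of which lose a small molecule, and does not hold for every class: many steps that split a molecule take off about 18 kcal/mol. For the 94 steps counted in this class alone the correction has a median of -16.6 kcal/mol and spans -17.7 kcal/mol to -15.7 kcal/mol in four cases of five; this step's own correction lies under that range. Knowing the class sharpens the estimate: take 16.6 kcal/mol off the electronic reaction energy of a further step to reach the one in free energy, margin 1.1 kcal/mol, and at least four in five of the counted corrections lie that near the median; it is the correction's spread that the margin measures: how accurate the reaction energy is at this level is another matter. For this step the estimate by the count of molecules is 13.0 kcal/mol, the computed value 10.4 kcal/mol: 2.6 kcal/mol away, outside the count's margin of 1.9 kcal/mol. Worked with the class's median, 28.2 kcal/mol less 16.6 kcal/mol comes to 11.6 kcal/mol, which lies 1.2 kcal/mol from the computed 10.4 kcal/mol, outside the class's margin of 1.1 kcal/mol; here the class's rule comes nearer.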